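Let us put on the board what the forecaster could see, and what not. It had the two drawn structures, the list of bonds that change, the level and the medium; it had no number of the calculation. The reactant is `C[N:6](C)[N:7](C)[CH:2](C)[OH:1]` and the product is `C[N:6](C)[CH:2](C)[N:7](C)[OH:1]`. In the reactant C2 carries the hydroxyl oxygen O1 and is bonded to N7, and N7 is bonded to the dimethylamino nitrogen N6. In the product N6 sits on C2 and O1 sits on N7. Two new bonds are C2-N6 and N7-O1. Two old bonds, C2-O1 and N7-N6, are lost. The reacting atoms make a ring of four at the transition state.

Now the reasoning. The forecaster pictured a double migration in which both old bonds would be loosened while both new bonds would be only partly made. It reasoned that a four-centre exchange should be costly, that the orbitals would point poorly at one another, and that O1 and N6 would each have to be partly bonded to two centres at once. It thought that the lone pair on N7 could steady positive character on C2 and that O1 could carry negative charge. The forecaster judged the bonds traded to be roughly balanced, so it expected a central transition state. On the lengths, the forecaster expected N7-N6 to be stretched beyond a normal single bond but not severed, and it expected N7-O1 to stand at a like intermediate distance. For the barrier it expected a high value even with the help of the lone pair.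

We turn to the geometry at the saddle point, where the calculation gives C2-N6 at 1.58 Å and N7-O1 at 2.38 Å and C2-O1 at 2.28 Å and N7-N6 at 1.67 Å at the transition state. Before we read the bonds, a word on definitions: bond orders are Wiberg bond orders in the IAO basis and charges are IAO charges, at B3LYP-D3(BJ)/def2-SVP on the data set's geometries. On the two breaking bonds: C2-O1 stands at 89% of its change in bond order at the transition state, and N7-N6 stands at 32% of its change in bond order. On the two forming bonds: C2-N6 stands at 73% of its change in bond order, and N7-O1 stands at 13% of its change in bond order. For the oxygen the calculation gives a charge of -0.95 e on O1, and beside it a charge of 0.18 e on C2. Over the whole ring, on average the four forming and breaking bonds stand at 52% of their change in bond order, and the calculation gives a synchronicity of 0.63 at the transition state.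

How high does this stand? A convention before the energies: what follows is electronic energy at B3LYP-D3/TZVP in the gas phase wherever nothing else is named, with each barrier counted from the reactant as the data set optimised it on its own. Bond orders and charges are ours, at B3LYP-D3(BJ)/def2-SVP on the geometries of the RGD1 data set; the energies are that set's own, at B3LYP-D3/TZVP; the set assigned the saddle point to this reaction with a trained classifier, and it reports no path followed from it at a DFT level. The calculation gives a barrier of 78.7 kcal/mol in electronic energy at B3LYP-D3/TZVP in the gas phase (above the reactant as the data set optimised it on its own). For the back reaction it gives a 65.0 kcal/mol reverse barrier in electronic energy at B3LYP-D3/TZVP in the gas phase (above the product as the data set optimised it on its own). Between the two sides it gives a reaction energy in electronic energy at B3LYP-D3/TZVP in the gas phase (between the molecules of the two sides, each as the data set optimised it on its own) that comes to 13.7 kcal/mol. At this level the reaction is more uphill than the forecaster's guess of a roughly balanced trade of bonds would suggest.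

Now we go item by item. On the position of the transition state: the blind forecast that the transition state would be central holds: this is a central transition state. On the nitrogen-nitrogen distance: the blind forecast of 1.95 Å for N7-N6 at the transition state is 0.28 Å longer than the calculated value. On the nitrogen-oxygen distance: the forecast of 1.95 Å for N7-O1 is 0.43 Å shorter than the calculated value. On the height: the blind forecast of 52.0 kcal/mol for the barrier in electronic energy at B3LYP-D3/TZVP in the gas phase (above the reactant as the data set optimised it on its own) lies 26.7 kcal/mol under the calculated value.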